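How high is the barrier for this step, and how close does a forecast from the structures alone come?

Begin with what the forecaster had: the structures, the bonds that change, the level and the medium. It had no number from the calculation. The drawing it saw was this: `c1cc(O)ccc1-c1n(C)c2ncc[n:1]c2c1CCCC.N(C)C(=O)[CH2:6][Cl:9]>>c1c(O)ccc(-c2n(C)c3ncc[n+:1]([CH2:6]C(=O)NC)c3c2CCCC)c1.[Cl-:9]`.

In kind, the step is an SN2 attack on an alkyl halide by a pyridine-type ring nitrogen.

In the drawing, N1 belongs to a six-membered ring of the substrate, and C6 is the methylene carbon between Cl9 and the amide carbonyl. N1-C6 forms and C6-Cl9 breaks, which leaves a ring cation and a chloride ion.

The forecaster reasoned that two neutral partners must separate charge at the transition state. It expected that transition state to be late and strongly polarized. It thought the adjacent amide carbonyl would ease the backside attack at C6. The amide hydrogen should also turn toward the departing chloride and help carry its growing charge. These two effects were expected to place the barrier below that of a plain methyl chloride reaction.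

The forecaster judged the pyrazine-type nitrogen a poor nucleophile. It expected the fused pyrrole ring to restore part of its reactivity. The butyl group near N1 should add a penalty. The forecaster assumed that contacts between the two partners must be partly given up. That loss should raise the barrier. The forecaster expected the carbonyl to keep the geometry from becoming extremely late. It concluded with one value for the barrier and one length each for N1-C6 and C6-Cl9.

Now we can turn to the calculation.

Both energies and geometries rest on OrbMol v2, a neural network potential. The scale is gas-phase electronic energy, from the complex of the two partners, except where stated.

The step carries a barrier of 37.3 kcal/mol. The blind guess of 27.0 kcal/mol for the barrier lies 10.3 kcal/mol under the calculated value. The path began from one initial conformer.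

Next comes the geometry of the saddle point. GFN2-xTB supplied the Wiberg bond orders and the charges. The two bonds that change carry an N1-C6 bond order of 0.40 at the saddle and a C6-Cl9 bond order of 0.46. The three reacting atoms make an angle N1-C6-Cl9 of 174° at the saddle point.

For the new bond, the computation gives N1-C6 measuring 1.48 Å at the product end and N1-C6 at 1.96 Å at the saddle point. The forecast of 1.97 Å for N1-C6 is 0.01 Å longer than the calculated value.

For the bond to chlorine, the optimised structures have C6-Cl9 of length 1.79 Å at the start of the path and C6-Cl9 at 2.33 Å at the saddle point. The guess of 2.35 Å for C6-Cl9 is 0.02 Å longer than the calculated value. The potential approximates ωB97M-V/def2-TZVPD.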